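Question: for `C1CC1[N+:6](=[CH2:2])[O-:8].C[C:4](C)=[CH:1]C(=O)C(F)(F)F>>C[C:4]1(C)[O:8][N:6](C2CC2)[CH2:2][C@@H:1]1C(=O)C(F)(F)F`, how long are the two forming bonds at the transition state, how far along is that transition state, and how high is the barrier?

The forecaster's first thought was that the trifluoromethyl group on the carbonyl should make this alkene strongly electron-poor and the step fast. The step drawn here, read from left to right, is a 1,3-dipolar cycloaddition of a nitrone to an alkene. Partner A is `[CH2:2]=[N+:6]([O-:8])C1CC1`, which bears C2, N6 and O8, and partner B is `C[C:4](C)=[CH:1]C(=O)C(F)(F)F`, which bears C1 and C4. As drawn, C2-C1 and O8-C4 form and close a five-membered ring of C1, C2, N6, O8 and C4, while C2-N6 and C1-C4 each drop to a single bond. N6 carries a cyclopropyl group, C4 two methyl groups and C1 the trifluoroacetyl group.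

The forecaster mistook the open C2 for the nucleophilic end, which in a nitrone is the oxygen, and C1 for the electrophilic alkene carbon, which in this enone is C4, and so reasoned that C2 should reach C1 easily, and that the new carbon-carbon bond should have come a good way at the saddle point. It expected the carbon-oxygen bond to be still long there, because bond formation at the fully substituted C4 should be hindered. The forecaster expected the transition state to be early, since the step should release energy and the alkene should be strongly activated.

The calculation locates the saddle point with a single imaginary frequency of 388i cm-1. Of the stretching of the two forming bonds in the imaginary mode, C2-C1 makes up 48%. The optimised structure has C2-C1 measuring 2.19 Å at the transition state. The forecast of 2.20 Å for C2-C1 is 0.01 Å longer than the calculated value and counts as a hit. For the other forming bond, the same structure has O8-C4 measuring 1.87 Å. The forecast of 2.60 Å for O8-C4 is 0.73 Å longer than the calculated value. The path ends with C2-C1 measuring 1.53 Å at the product end of the path and O8-C4 measuring 1.43 Å.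

How far have the bonds come at the saddle point? The charges are IAO charges and the bond orders are of Wiberg's kind, in the IAO basis, at B3LYP-D3(BJ)/def2-SVP. The transition state carries a bond order of 0.37 for C2-C1 at the transition state and a bond order of 0.50 for O8-C4. Inside the partners, the same structure has a bond order of 1.40 for C2-N6, a bond order of 1.24 for C1-C4 and a bond order of 1.13 for N6-O8. C2-C1 stands at 37% of its change in bond order, and O8-C4 stands at 54% of its change in bond order. On average the two forming bonds stand at 45% of their change in bond order. The two forming bonds show a synchronicity of 0.81 at the transition state. The blind forecast that the transition state would be early does not hold: the saddle point is central.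

What remains is the energy. Here the level is ωB97M-V/def2-TZVP//B3LYP-D3(BJ)/def2-SVP in the gas phase, energies are told in electronic energy with zero-point energy and a barrier is measured from the complex of the two partners, save where something else is named. Each partner pays to change its shape: the electronic distortion energy of partner A at B3LYP-D3(BJ)/def2-SVP in the gas phase, 14.9 kcal/mol, is smaller than that of partner B, 17.9 kcal/mol. The two distorted partners then meet with an electronic interaction energy of -30.7 kcal/mol between the two distorted partners at the transition state at B3LYP-D3(BJ)/def2-SVP in the gas phase. The 14.9 kcal/mol of electronic energy to distort partner A, the 17.9 kcal/mol of electronic energy to distort partner B and the electronic interaction energy of -30.7 kcal/mol between them add up to the barrier of 2.1 kcal/mol in electronic energy above the separated molecules at B3LYP-D3(BJ)/def2-SVP in the gas phase. Across the whole step, the calculation has a reaction energy of -18.8 kcal/mol in electronic energy with zero-point energy between the minima at the two ends of the path at ωB97M-V/def2-TZVP//B3LYP-D3(BJ)/def2-SVP in the gas phase. Finally, the calculation arrives at a 16.1 kcal/mol barrier in electronic energy with zero-point energy above the complex of the two partners at ωB97M-V/def2-TZVP//B3LYP-D3(BJ)/def2-SVP in the gas phase. The blind forecast of 12.5 kcal/mol for the barrier in electronic energy with zero-point energy above the complex of the two partners at ωB97M-V/def2-TZVP//B3LYP-D3(BJ)/def2-SVP in the gas phase lies 3.6 kcal/mol under the calculated value.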